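Question: for the rearrangement `C[C:1](C)=[N:6][C@@:4](C)(O)[NH2:9]>>C[C:1](C)(/[N:6]=[C:4](/C)O)[NH2:9]`, what does a reader of the bare structures forecast for the saddle point and the barrier, and what does the calculation give?

The forecaster pictured an amino group handed from one carbon to another across a bridging nitrogen. It reasoned that the lone pair of the migrating nitrogen would add to the imine carbon while its old bond to carbon loosened. The forecaster thought of this as an addition and an elimination pressed into one event.

The drawn structures say this much. In the reactant `C[C:1](C)=[N:6][C@@:4](C)(O)[NH2:9]` the amino nitrogen N9 is bonded to C4, which also bears a methyl group and a hydroxyl group, and N6 is doubly bonded to C1, which bears two methyl groups. In the product `C[C:1](C)(/[N:6]=[C:4](/C)O)[NH2:9]` N9 is bonded to C1, and the double bond stands between N6 and C4. C1-N9 forms. C4-N9 breaks. C1-N6 drops to a single bond, and C4-N6 rises to a double bond. The reacting atoms C1, N6, C4 and N9 make a ring of four at the saddle point.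

On the barrier, the forecaster reasoned that the oxygen lone pair on the hydroxyl-bearing carbon would stabilise the emerging imine and ease the breaking of the old bond. It thought that the two methyl groups would make the imine carbon a poorer target, but that a small, tethered nitrogen could reach it all the same. The forecaster argued that a ring of four would force poor angles at the bridging and the migrating nitrogen, and that this cost would set the height of the barrier. On the position, the forecaster judged that product and reactant should differ little in energy. It concluded that the two partial bonds should therefore be stretched to about the same degree, with the breaking bond expected to be slightly the shorter of the two, and that the transition state would be central.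

The saddle point and the energies are the RGD1 data set's: electronic energies at B3LYP-D3/TZVP in the gas phase, each side as the set optimised it. The set assigned the saddle point to this reaction with a trained classifier and reports no path followed from it at a DFT level. Bond orders (Wiberg, IAO basis) and IAO charges are ours, at B3LYP-D3(BJ)/def2-SVP on the set's geometries.

For the two partial bonds to nitrogen, the calculation gives 1.84 Å for C1-N9 and 1.56 Å for C4-N9 at the transition state. The bond orders give C1-N9 with a bond order of 0.56 and C4-N9 with a bond order of 0.85. Counted as shares of the change between the reactant and the product: C1-N9 has made 54% of its change in bond order, and C4-N9 has made 15% of its change in bond order. On the pair as a whole: the two forming and breaking bonds have made 34% of their change in bond order on average. The two bonds to the bridging nitrogen come out as C1-N6 with a bond order of 1.23 and C4-N6 with a bond order of 1.15. The calculation also gives a synchronicity of 0.44 at the transition state.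

Now the energies. The calculation gives a barrier above the reactant that comes to 53.5 kcal/mol. For the balance between the two sides it gives a reaction energy that comes to -2.0 kcal/mol. The back reaction has a 55.5 kcal/mol reverse barrier above the product.

The verdicts, item by item. On the forming bond: the blind forecast of 2.00 Å for C1-N9 at the transition state was 0.16 Å too long. On the breaking bond: the forecast of 1.95 Å for C4-N9 was 0.39 Å too long. On the position of the saddle point: the blind forecast that the transition state would be central does not hold: the transition state is early. On the height: the blind forecast of 37.0 kcal/mol for the barrier was 16.5 kcal/mol too low.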